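`N[CH:8]=[O:7].CN(C)[CH:3]([CH3:5])[CH3:9]`

An amino group sits on the carbonyl carbon C8 of formamide, and a dimethylamino group sits on C3 of the tertiary amine, with the methyl carbons C5 and C9 beside it, in the step `N[CH:8]=[O:7].CN(C)[CH:3]([CH3:5])[CH3:9]>>CN(C)[CH:3]=[CH2:9].N[CH:8]([OH:7])[CH3:5]`. Sorted by what happens to the bonds, this step stands with steps that start from two molecules, from a public data set, recomputed alike, in which likewise a carbon-carbon bond forms, a hydrogen-oxygen bond forms, a carbon-carbon bond breaks, a carbon-hydrogen bond breaks, a carbon-carbon single bond becomes a double bond and a carbon-oxygen double bond becomes a single bond. Membership goes by the changing bonds and by which of them share an atom, not by what else the molecules bear; the largest member has 10 non-hydrogen atoms.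

Formamide brings C8 and O7, joined by a double bond, with one hydrogen and the amino group on C8. The amine brings C3, which bears one hydrogen and the dimethylamino nitrogen as well as C5 and C9, and H9 is one of the three hydrogens on C9. The C5-C3 bond breaks, and the methyl group of C5 passes whole from C3 to C8, where C8-C5 forms. The C9-H9 bond breaks, and H9 passes to O7, where O7-H9 forms. C8-O7 drops to a single bond, and C3-C9 rises to a double bond. At the saddle point the reacting atoms C8, O7, H9, C9, C3 and C5 form a ring of six atoms. In the products C9 is a methylene end, C3 bears the dimethylamino group and one hydrogen, and C8 bears the amino group, one hydrogen, a methyl group and a hydroxyl group.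

Gas phase, electronic energies, barriers from the separated molecules; the geometries come from B3LYP-D3(BJ)/def2-SVP. 72.8 kcal/mol at B3LYP-D3(BJ)/def2-SVP, 79.7 kcal/mol at ωB97M-V/def2-TZVP: this step's barrier moves by +6.9 kcal/mol between the two. The class's own record, 48 steps computed alike: a median move of +9.4 kcal/mol, eight of ten from +6.9 kcal/mol to +11.7 kcal/mol: this step lies at the lower edge of that span. The barrier at B3LYP-D3(BJ)/def2-SVP with the class's median added came within 2.5 kcal/mol of the barrier at ωB97M-V/def2-TZVP in eight of ten or more of these steps: allow for as much on a next step of the class. Left as it stands, this step's 72.8 kcal/mol at B3LYP-D3(BJ)/def2-SVP lies 6.9 kcal/mol from its barrier at ωB97M-V/def2-TZVP; the class's median added gives a sum of 82.2 kcal/mol, 2.5 kcal/mol away: within the allowance. This step is itself among the 48 steps counted.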